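`C[N:3]=[C:4]=Nc1ncco1.C[C:7](=[O:9])[OH:5]`

The bonds to be made and broken are N3-H5, C4-O9 and O5-H5, and they belong to the step `C[N:3]=[C:4]=Nc1ncco1.C[C:7](=[O:9])[OH:5]>>C[NH:3]/[C:4](=N/c1ncco1)[O:9][C:7](C)=[O:5]`. The step drawn here, read from left to right, is an addition of a carboxylic acid to a carbodiimide over a ring of six, giving the O-acylisourea.

The left side holds two molecules. One is the carbodiimide `C[N:3]=[C:4]=Nc1ncco1`, whose carbon C4 is double-bonded to N3 and to the other nitrogen. N3 bears a methyl group. The other nitrogen bears a five-membered ring with one ring oxygen and one ring nitrogen, attached through the ring carbon that lies between those two atoms. The partner is the carboxylic acid `C[C:7](=[O:9])[OH:5]`, acetic acid, with a methyl group on C7. In it O9 is the carbonyl oxygen, and O5 is the hydroxyl oxygen that carries H5.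

The right side holds one molecule, the O-acylisourea `C[NH:3]/[C:4](=N/c1ncco1)[O:9][C:7](C)=[O:5]`. Two bonds are new there: N3-H5, which puts the hydrogen on the methyl-bearing nitrogen, and C4-O9, which joins the carbodiimide carbon to the oxygen that was the carbonyl oxygen of the acid. O5-H5 is lost. As drawn, N3-C4 drops to a single bond, O9-C7 drops to a single bond, and C7-O5 rises to a double bond. O5 is the carbonyl oxygen of the product, and O9 links C4 to C7.

The class is one in which two molecules become one; the geometries, the harmonic frequencies and the energies all come from one level, B3LYP-D3(BJ)/def2-SVP in the gas phase; for both reaction energies the reactant side's energy is taken off the product side's: a difference between the separate, relaxed molecules of the two sides. For this step the calculation gives a reaction energy of -25.4 kcal/mol in electronic energy and of -22.8 kcal/mol with zero-point energy: its correction is +2.6 kcal/mol. The correction is a change in zero-point energy, the energy that every vibration keeps even at absolute zero: one molecule made from two has more vibrations than the two had together. Over all 30,156 computed steps in which two molecules become one, whatever their class, none larger than 28 non-hydrogen atoms, the corrections have their median at +4.5 kcal/mol; +3.4 kcal/mol to +5.6 kcal/mol holds four in five; for a step whose class is not counted, that gives the rule by the count of molecules: electronic reaction energy plus 4.5 kcal/mol, margin 1.1 kcal/mol. That count is mostly of cycloadditions, though, and a whole class of any kind can lie outside its margin. In this one class 71 steps are counted: median correction +2.7 kcal/mol, four fifths of them between +2.5 kcal/mol and +3.0 kcal/mol; this step lies inside that range. With the class known, add 2.7 kcal/mol to a further step's electronic reaction energy to get the one with zero-point energy, with a margin of 0.3 kcal/mol, that range's farthest reach from its median, which covers at least four in five of the counted steps; both margins are on the correction between the two kinds of energy, neither on the level's own error. This step by the count of molecules: -20.9 kcal/mol, against -22.8 kcal/mol from the calculation, a gap of 1.9 kcal/mol, outside the count's margin of 1.1 kcal/mol. By the class's median, -25.4 kcal/mol plus 2.7 kcal/mol, the estimate for this step is -22.7 kcal/mol: a gap of 0.1 kcal/mol to the computed -22.8 kcal/mol, inside the class's margin of 0.3 kcal/mol; the nearer estimate is the class's.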